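`C[N:1](C)[C@H:2](N)/[CH:4]=[CH:7]\O`

The bond to make is N1-C7 and the bond to break is C2-N1, in this reaction: `C[N:1](C)[C@H:2](N)/[CH:4]=[CH:7]\O>>C[N:1](C)[C@H:7](O)/[CH:4]=[CH:2]/N`. Its class: steps of two public data sets, computed anew, in which bonds between the same elements form, break and change their order in the same pattern.

The reactant is a small open-chain molecule built on three carbons, C2, C4 and C7. C2 is a saturated carbon and a stereocentre as drawn: it bears the dimethylamino group through N1, a primary amino group, one hydrogen and C4. C4 is joined to C7 by a double bond, and C7 bears a hydroxyl group. The molecule is an enol at that end. Across the double bond, C2 and the hydroxyl group are drawn cis. N1 carries two methyl groups and has no hydrogen, and the molecule has no formal charge.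

The step takes the dimethylamino group from C2 to C7, the other end of the three-carbon chain. N1 keeps both methyl groups. The amino group stays on C2, the hydroxyl group stays on C7, and no hydrogen changes its atom. In the same step C7-C4 drops to a single bond and C2-C4 rises to a double bond. The product is an isomer of the reactant. C7 is now the saturated stereocentre, bearing N1, the hydroxyl group, one hydrogen and C4, and C2 now bears the amino group, drawn trans to C7 across the new double bond. At the saddle point N1, C2, C4 and C7 form a ring of four atoms.

The geometries come from B3LYP-D3(BJ)/def2-SVP; the barriers, electronic energies in the gas phase, count from the minimum at the reactant end of the path. The barrier of this step: 65.1 kcal/mol at B3LYP/def2-SVP; 64.9 kcal/mol at B3LYP-D3(BJ)/def2-SVP; the move, -0.2 kcal/mol. That move has a median of -0.4 kcal/mol in its class (181 steps computed alike) and runs from -1.1 kcal/mol to +0.1 kcal/mol in eight of ten: this step lies inside that span. The class's median move, -0.4 kcal/mol, is small: what counts on a next step of this class computed alike is the allowance: the barrier at B3LYP/def2-SVP with the median added came within 0.7 kcal/mol of the barrier at B3LYP-D3(BJ)/def2-SVP in eight of ten or more of these steps. This step's own sum, 64.7 kcal/mol, misses its barrier at B3LYP-D3(BJ)/def2-SVP by 0.2 kcal/mol: within the allowance; without the median added the miss is 0.2 kcal/mol; this step is itself among the 181 steps counted.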